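What sits on the reacting atoms? In the reactant `[CH2:1]=[C:3]([CH:2]=[O:9])[O:7]N` the carbon C3 carries three things: a terminal methylene group, an aldehyde group and an aminooxy group bound through oxygen. The aldehyde carbon C2 is the direct neighbour of C3, and both channels work on this pair of carbons.

Which bonds change in channel 2? The labelled reaction is `NO[C:3]([CH:2]=O)=[CH2:1]>>NO[CH:3]1[C:2](=O)[CH2:1]1`. The bond C2-C1 forms and makes a ring of three carbons. The bond C2-H2 breaks and C3-H2 forms, so the aldehyde hydrogen stands on C3 in the product. The bond C3-C1 drops to a single bond. The product is `NOC1CC1=O`.

Which bonds change in channel 1? The labelled reaction is `C=[C:3]([O:7]N)[CH:2]=[O:9]>>C=[C:3]1[O:9][CH:2]1[O:7]N`. The bond C3-O9 forms, so the ring of three atoms holds the former carbonyl oxygen. The bond C3-O7 breaks and C2-O7 forms, which puts the aminooxy group on C2 in the product. The bond C2-O9 drops to a single bond. The methylene group stays doubly bonded to C3. The product is `C=C1OC1ON`. In each channel the reacting atoms form a ring of four atoms at the saddle point.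

What would one expect from the structures alone? The forecaster reasoned that a migrating hydrogen asks for a compact arrangement with few directional demands. It reasoned that the carbon skeleton of channel 2 would need little reorganisation. The lone pairs of the aminooxy group were expected to support C3 while it accepts the hydrogen. For channel 1 the forecaster argued that a heavy oxygen would have to shift while a second oxygen swings in, and that the saddle point should be more distorted. The forecaster expected that channel 2 would have the lower barrier, by a moderate but clear margin.

How does the saddle point of channel 2 look? The calculation gives C3-H2 at 1.61 Å and C2-C1 at 1.59 Å and C2-H2 at 1.21 Å at the transition state of channel 2. For what comes next, the bond orders are of Wiberg's kind, in the IAO basis and the charges are IAO charges, at B3LYP-D3(BJ)/def2-SVP on the data set's geometries. On the ring bond and the new bond to hydrogen: C2-C1 is further along than C3-H2 at the transition state of channel 2. On the ring bond and the breaking bond: C2-C1 is further along than C2-H2 at the transition state of channel 2.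

How does the saddle point of channel 1 look? The calculation gives C2-O7 at 1.57 Å and C3-O9 at 2.23 Å and C3-O7 at 2.16 Å at the transition state of channel 1. For the migrating oxygen, C3-O7 and C2-O7 are about equally far along at the transition state of channel 1. For the ring bond, at the transition state of channel 1, C2-O7 is further along than C3-O9. The calculation also gives a charge of -0.56 e on O9 at the transition state of channel 1. On the position of both saddle points: the transition state is central in both channels.

How high are the barriers? For the energies, the level is B3LYP-D3/TZVP in the gas phase and the energies are given in electronic energy, unless something else is named; a barrier is counted from the reactant as the data set optimised it on its own. The energies are the RGD1 data set's own, at B3LYP-D3/TZVP; the set assigned each saddle point to its reaction with a trained classifier and reports no path followed from any of them at a DFT level; bond orders and charges are ours, at B3LYP-D3(BJ)/def2-SVP on the data set's geometries. On the two barriers: the blind forecast that channel 2 would have the lower barrier does not hold: the barrier in electronic energy at B3LYP-D3/TZVP in the gas phase (above the reactant as the data set optimised it on its own) on channel 1, 82.3 kcal/mol, is lower than that on channel 2, 85.5 kcal/mol. By the calculation, the barrier in electronic energy at B3LYP-D3/TZVP in the gas phase (above the reactant as the data set optimised it on its own) of channel 2 lies 3.2 kcal/mol above that of channel 1. As a verdict, channel 1 is favoured over channel 2, of the channels that the data set holds from this reactant. On the size of the gap: the blind forecast of 8.0 kcal/mol for the gap by which channel 2 would lie below the other, both barriers taken in electronic energy at B3LYP-D3/TZVP in the gas phase (above the reactant as the data set optimised it on its own), came out 11.2 kcal/mol too large.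

What do the two product sides cost? By the calculation, the reaction energy in electronic energy at B3LYP-D3/TZVP in the gas phase (between the molecules of the two sides, each as the data set optimised it on its own) on channel 1, 30.3 kcal/mol, and that on channel 2, 29.7 kcal/mol, are about the same.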